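How high is the barrier for `S1C(C(C)(C)C)=NN(C([C@H](C)[N:7](CCC[CH2:8][Br:6])[C@H](C(O)=O)CCC)=O)[C@@H]1C(O)=O>>S1[C@H](N(C([C@H](C)[N+:7]2([C@@H](CCC)C(O)=O)[CH2:8]CCC2)=O)N=C1C(C)(C)C)C(=O)O.[Br-:6]`, and how long are the two changing bonds at the transition state?

On seeing the structures, the forecaster pictured N7 attacking C8 from the back and expelling bromide. In kind, the step is a displacement of bromide by an amine of the same chain, which closes a ring. In the drawn reactant, N7 bears three carbon groups, and C8 at the tip of its four-carbon chain carries Br6. In the drawn product, N7 is a ring member with a formal positive charge, and Br6 is bromide.

The forecaster reasoned that a neutral reactant would become a charge-separated ion pair, and that nothing in the gas phase would shelter that charge. It expected a late and strongly polar transition state, with the carbon-bromine bond much stretched and the new nitrogen-carbon bond fairly short. The forecaster argued that the ring constraint would keep the forming bond slightly longer than in a late acyclic case.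

The forecaster judged the nitrogen a poor nucleophile for an amine. It reasoned that the two branched substituents would withdraw electron density and shield the lone pair, and that this should raise the barrier. The forecaster thought that an acidic hydrogen could reach the departing bromine and lower the barrier noticeably. It expected only part of that gain to appear in the barrier, since the reactant might have internal contacts of its own. The forecaster concluded that the barrier would sit below typical intermolecular cases of this charge-separating type in the gas phase.

Now to the calculation. The neural network potential OrbMol v2 supplied both energies and geometries. Gas-phase electronic energy is meant, counted from the minimum at the start of the path.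

The step comes out with a barrier of 27.6 kcal/mol. The blind guess of 23.0 kcal/mol for the barrier proved 4.6 kcal/mol too low. For the step as a whole, the computed figure is a reaction energy of -0.6 kcal/mol, from one end of the path to the other, the products staying together as an ion pair. A single starting conformer lies behind the barrier.

Now the two bonds. The Wiberg bond orders are those of GFN2-xTB. The saddle point shows an N7-C8 bond order of 0.37 at the saddle, beside a C8-Br6 bond order of 0.50.

C8-Br6 is the bond that breaks. The reactant has C8-Br6 at 1.95 Å at the reactant end, and the computed saddle point shows C8-Br6 of length 2.58 Å in the transition state. The guess of 2.55 Å for C8-Br6 was 0.03 Å too short.

N7-C8 is the new bond. The product has an N7-C8 distance of 1.54 Å at the path's end. In the calculation, the saddle point has an N7-C8 separation of 1.99 Å in the transition state. The forecast of 2.08 Å for N7-C8 lay 0.09 Å too long. The potential was fitted to ωB97M-V with def2-TZVPD.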